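`[c:7]1(cc(C(OC(C)C)=O)c(Cl)c[cH:3]1)[NH:6][C:2]([C:5]1=C(C)OCCS1)=[O:1]`

I see two rings. One is a benzene ring carrying a chloro group and an isopropyl ester. The other is a six-membered ring holding a sulfur, an oxygen and a methyl group on its alkene. An amide joins them through C5-C2 and N6-C7. Here is the drawing: `[c:7]1(cc(C(OC(C)C)=O)c(Cl)c[cH:3]1)[NH:6][C:2]([C:5]1=C(C)OCCS1)=[O:1]` I read the moving part off it: C2-N6. What happens here is a rotation about the carbon-nitrogen bond of an N-aryl amide. In the first minimum H6 stands on the side of O1, and in the second minimum C7 does. Energies and coordinates come from OrbMol v2, which is a neural network potential.

The forecaster began with the start, where the aryl ring sat opposite the carbonyl oxygen and next to the crowded ring carbon C5, and judged this the less favoured cis-type amide. The end state, with C7 beside O1, looked like the normal arrangement for a secondary anilide, where the ring could lie almost flat and conjugate, an ortho hydrogen such as the one on C3 could touch O1, and H6 could make a weak contact with the ring sulfur. The start had to turn the aryl ring away from the substituted alkene, so the forecaster called the step downhill, by slightly more than for a simple anilide given the bulky alkenyl group. The barrier was traced to the breaking of amide resonance. The nitrogen lone pair was already shared with an aryl ring carrying withdrawing chlorine and ester groups, the carbonyl was conjugated with an electron-rich alkene, and both effects seemed to weaken the partial double bond. Starting from the higher cis form removed part of the full barrier. At the saddle the forecaster saw the nitrogen pyramidalise and the resonance vanish, with C2-N6 stretching.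

Now the calculation. The potential was built to copy ωB97M-V with def2-TZVPD. I start with energy. The zero is the first minimum, in gas-phase electronic energy. I get a climb of 10.3 kcal/mol to the saddle point, and 14.3 kcal/mol for the reverse step. The path was traced from a single initial conformer. For the barrier the forecast was 13.5 kcal/mol, 3.2 kcal/mol too high. The end lies 4.0 kcal/mol below the start. The guess for end minus start, -4.5 kcal/mol, lay 0.5 kcal/mol too low.

I turn to the geometry. C2-N6 is 1.38 Å in the first minimum, 1.45 Å at the saddle and 1.37 Å in the second minimum. For the axis at the saddle point the forecast was 1.44 Å, 0.01 Å too short. The angle sum at N6 goes from 360° in the first minimum to about 340° at the transition state and to 360° in the second minimum. In the first minimum the torsion angle O1-C2-N6-H6 is about 10°, at the transition state 70°, in the second minimum about -175°. The torsion angle O1-C2-N6-C7 is about -165° in the first minimum, -61° in the transition structure and about 0° in the second minimum. At the saddle point H6 and C7 straddle the carbonyl plane and lean toward O1. At the transition state C2-C5 reads 1.46 Å; it is 1.49 Å in the first minimum and 1.49 Å in the second minimum. C2-O1 is 1.22 Å in the first minimum, 1.21 Å in the transition state and 1.22 Å in the second minimum. In the first minimum the twist about N6-C7 (zero when flat) is about 45°, at the saddle point about 35°, in the second minimum about 5°. C5-C2 turns as well on the way, and a turn about N6-C7 comes with the motion. Just one of the two paths over the top was computed.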